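Two bonds have to form when `CC(=O)OC[C:8](=[C:10]=[O:5])[C:2](C)=[O:9]` meets `C[C:6]#[CH:1]`: the acyl oxygen O9 must bond to one alkyne carbon, and the ketene carbon C10 must bond to the other. Around them the old framework shifts: O9-C2 drops to a single bond, C8-C10 drops to a single bond, C2-C8 rises to a double bond, and C6-C1 goes from a triple to a double bond. Nothing has to break outright. The ester side chain on C8 takes no part in the bond changes as drawn. The product, drawn either way, is a six-membered ring holding one oxygen atom and a ring ketone.

The fork lies in the alkyne. C6 carries the methyl group and C1 carries the hydrogen, and either end can go to O9. One way, C6 bonds to O9 and C1 bonds to C10: `CC(=O)OC[C:8](=[C:10]=[O:5])[C:2](C)=[O:9].C[C:6]#[CH:1]>>CC(=O)OC[c:8]1[c:10](=[O:5])[cH:1][c:6](C)[o:9][c:2]1C`. This path goes by the name substituted carbon at acyl oxygen. The other way, C1 bonds to O9 and C6 bonds to C10: `CC(=O)OC[C:8](=[C:10]=[O:5])[C:2](C)=[O:9].C[C:6]#[CH:1]>>CC(=O)OC[c:8]1[c:10](=[O:5])[c:6](C)[cH:1][o:9][c:2]1C`. This path goes by the name substituted carbon at ketene carbon. The two rings differ in where that methyl group ends up: next to the ring oxygen in one, next to the ring ketone in the other.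

Three things are open for anyone planning this reaction. Which pairing comes with the lower barrier? How far has each new bond come at its transition state? And what differs between the two transition states?

To follow the bonds, a yardstick is needed: charges are IAO charges and bond orders are Wiberg bond orders in the IAO basis, at B3LYP-D3(BJ)/def2-SVP. Look at the pairing of C6 with O9. O9-C6 has covered 10% of the way to its product bond order at the transition state of the substituted carbon at acyl oxygen path, while C10-C1 has covered 39% of the way to its product bond order. Now the other pairing, C1 with O9 and C6 with C10. O9-C1 has covered 18% of the way to its product bond order at the transition state of the substituted carbon at ketene carbon path, while C10-C6 has covered 36% of the way to its product bond order. And where along the reaction do these two points stand? The transition state is early in both paths.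

Next comes the height of the two transition states. Unless something else is named, an energy here is an electronic energy at ωB97M-V/def2-TZVP on geometries from B3LYP-D3(BJ)/def2-SVP in the gas phase, and a barrier is counted from the separated molecules. In the calculation, from the substituted carbon at ketene carbon path to the substituted carbon at acyl oxygen path the barrier in electronic energy above the separated molecules at ωB97M-V/def2-TZVP//B3LYP-D3(BJ)/def2-SVP in the gas phase goes down by 3.7 kcal/mol, from 29.0 kcal/mol to 25.3 kcal/mol. The substituted carbon at acyl oxygen path is favoured over the substituted carbon at ketene carbon path, of the paths computed.

What sets the two transition states apart? Back to the bonds: which of the two new ones has come further on each path? At the transition state of the substituted carbon at acyl oxygen path, C10-C1 is further along than O9-C6, and at the transition state of the substituted carbon at ketene carbon path, C10-C6 is further along than O9-C1.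

Charges come next. O9 and C10 take part on both paths, each with a different alkyne carbon as its partner. For the oxygen, the charge on O9 at the transition state of the substituted carbon at ketene carbon path, -0.44 e, is more positive than that at the transition state of the substituted carbon at acyl oxygen path, -0.47 e. For the ketene carbon, the charge on C10 at the transition state of the substituted carbon at ketene carbon path, 0.42 e, and that at the transition state of the substituted carbon at acyl oxygen path, 0.42 e, are about the same.

The alkyne carbons trade partners between the paths. One transition state has C6 with a charge of 0.14 e at the transition state of the substituted carbon at acyl oxygen path, next to C1 with a charge of -0.24 e. The other has C1 with a charge of -0.07 e at the transition state of the substituted carbon at ketene carbon path, next to C6 with a charge of -0.05 e.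

Now the two products, `CC(=O)OCc1c(C)oc(C)cc1=O` and `CC(=O)OCc1c(C)occ(C)c1=O`. Set against the starting pair, the reaction energy in electronic energy between the separate, relaxed molecules of the two sides at ωB97M-V/def2-TZVP//B3LYP-D3(BJ)/def2-SVP in the gas phase on the substituted carbon at acyl oxygen path, -58.0 kcal/mol, is lower than that on the substituted carbon at ketene carbon path, -56.0 kcal/mol.

One check remains on the barriers: the barrier in electronic energy above the separated molecules at B3LYP-D3(BJ)/def2-SVP in the gas phase on the substituted carbon at acyl oxygen path, 18.6 kcal/mol, is lower than that on the substituted carbon at ketene carbon path, 21.6 kcal/mol.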